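`C[C:1]#[N+:3][CH-:4][C:6](C#N)=[C:10](C)[CH3:9]>>C/[CH:1]=[N:3]/[CH:4]=[C:6](/C#N)[C:10](C)=[CH2:9]`

`CCC[C:6]([CH-:4][N+:3]#[C:1]C)=[C:10](C)[CH3:9]>>CCC/[C:6](=[CH:4]/[N:3]=[CH:1]/C)[C:10](C)=[CH2:9]`

Each of the two reactions drawn here, read from left to right, is a [1,6] shift of hydrogen from a methyl group, cis to the dipole on the far carbon of the vinyl group, to the nitrile carbon of a C-vinyl nitrile ylide, giving a 2-azatriene.

One group separates the two starting molecules: C6 carries a cyano group in the cyano member and a propyl chain in the propyl member. Each starting molecule is an open chain. C1 is the nitrile carbon; it bears a methyl group and is triple-bonded to N3, which carries the formal positive charge. N3 is bonded to C4, a CH carbon with the formal negative charge. C4 is bonded to C6, and C6 is double-bonded to C10. C10 bears two methyl groups, and C9 is the carbon of one of them.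

In both members H9 leaves C9 for C1: the H9-C1 bond forms and the H9-C9 bond breaks. In the same step C9-C10 rises to a double bond, C6-C4 rises to a double bond, and C10-C6 drops to a single bond. The changed group stands on neither end of the shift: C6 lies two bonds from C9 and three bonds from C1. Each product is an open chain with a methylene end at C9. C1 holds the former H9 and its methyl group, and is double-bonded to N3.

Every barrier below is an electronic energy in the gas phase; gaps of 1.0 kcal/mol or less are left uncalled; the geometries come from B3LYP-D3(BJ)/def2-SVP for both levels; a barrier means, for both members, the height above the reactant at its lowest located minimum. The barriers at B3LYP-D3(BJ)/def2-SVP are 12.1 kcal/mol for the cyano member and 13.1 kcal/mol for the propyl member; at 1.0 kcal/mol apart the two are too close to call. At ωB97M-V/def2-TZVP the calculation gives 14.0 kcal/mol for the cyano member and 15.7 kcal/mol for the propyl member; the cyano member's is the lower by 1.7 kcal/mol. The barriers move by +1.9 kcal/mol for the cyano member and by +2.6 kcal/mol for the propyl member between B3LYP-D3(BJ)/def2-SVP and ωB97M-V/def2-TZVP; the gap between the two, counted as the propyl member's barrier less the cyano member's, changes from +1.0 kcal/mol to +1.7 kcal/mol, by 0.7 kcal/mol. For the 123 pairs counted in this class, which 113 reactions make up, a single barrier moves by a median of 2.9 kcal/mol, the gap of a pair by a median of 0.4 kcal/mol, signs left aside; eight of ten gaps stay within 0.7 kcal/mol; taken over the 40 pairs whose gap is called at B3LYP-D3(BJ)/def2-SVP: the same order at ωB97M-V/def2-TZVP in 31, the other order in none, too close to call in 9; this pair is among those counted. If a further pair of this class is in question, take the gap at B3LYP-D3(BJ)/def2-SVP as the estimate of the gap at ωB97M-V/def2-TZVP, usually to within 0.7 kcal/mol; a barrier by itself moves by 2.9 kcal/mol in the median, at least twice as far as a gap (0.4 kcal/mol); these numbers are on the change of level alone, not on how true either level is. Here the gap moves by 0.7 kcal/mol, which is within the allowance of 0.7 kcal/mol; the order of the two is too close to call at B3LYP-D3(BJ)/def2-SVP and called at ωB97M-V/def2-TZVP, with the cyano member the lower.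

How often such an estimate holds was counted on some computed cases of the class; for further cases it may hold less often.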